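`c1ccc([CH:7]=[N+:6]=[N-:2])cc1.FC(F)(F)[C:8]#[CH:1]>>FC(F)(F)[C:8]1=[CH:1][C@@H:7](c2ccccc2)[N:6]=[N:2]1`

`CC[CH:7]=[N+:6]=[N-:2].FC(F)(F)[C:8]#[CH:1]>>CC[C@H:7]1[N:6]=[N:2][C:8](C(F)(F)F)=[CH:1]1`

Each of the two reactions drawn here, read from left to right, is a 1,3-dipolar cycloaddition of a diazo compound to an alkyne.

The alkyne is the same molecule in the phenyl member and the ethyl member: a terminal alkyne with a trifluoromethyl group on C8 and one hydrogen on C1. The reacting part of the diazo compound is the same as well, a chain of three atoms, C7, N6 and N2, drawn with a positive charge on N6 and a negative charge on N2. C7 carries one hydrogen.

Two new bonds form, the same two in both members. C7-C1 joins the diazo carbon to the alkyne carbon that carries the hydrogen, and N2-C8 joins the end nitrogen to the alkyne carbon that carries the trifluoromethyl group. No atom leaves either molecule. C7-N6 drops to a single bond, and C1-C8, a triple bond in the alkyne, is a double bond in the product.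

The one group that changes is the group on C7: a phenyl ring in the phenyl member, an ethyl chain in the ethyl member. It sits directly on a reacting atom, the carbon that takes on the new bond C7-C1.

Each product is a neutral ring of five atoms, C7, N6, N2, C8 and C1, with the two nitrogens side by side and joined by a double bond. In that ring, C7 holds its hydrogen and the phenyl or ethyl group.

The level and the medium stay the same throughout: B3LYP-D3(BJ)/def2-SVP, in the gas phase; two barriers that lie 1.0 kcal/mol or less apart count as too close to call; both kinds of energy rest on the geometries computed at B3LYP-D3(BJ)/def2-SVP, and the harmonic frequencies are computed there too; for either member a barrier is the height above the separated molecules; a free energy here means 298.15 K and an ideal gas at 1 atm for every molecule; the free energy, unlike the electronic energy, counts that two separate molecules give up free motion to reach one saddle point.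

In electronic energy, the phenyl member has a barrier of 8.4 kcal/mol and the ethyl member one of 5.8 kcal/mol: the ethyl member has the lower one, by 2.6 kcal/mol.

The phenyl member comes to a barrier of 20.6 kcal/mol in free energy, the ethyl member to one of 18.4 kcal/mol; the ethyl member's is the lower by 2.2 kcal/mol.

The change from electronic energy to free energy moves the phenyl member's barrier by +12.2 kcal/mol and the ethyl member's by +12.6 kcal/mol; taken as the ethyl member's barrier less the phenyl member's, the gap is -2.6 kcal/mol in electronic energy and -2.2 kcal/mol in free energy, a move of 0.4 kcal/mol.

For the 327 pairs counted in this class, which 313 reactions make up, 12.8 kcal/mol is the median size of a barrier's move and 0.6 kcal/mol that of a gap's; eight of ten gaps move by 1.1 kcal/mol or less; where the gap is called in electronic energy, in 226 pairs, the order holds in free energy in 196, turns in none and is too close to call in 30; the count holds this pair too.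

When a further pair of the class is taken up, the gap in free energy is estimated as the gap in electronic energy, plus or minus 1.1 kcal/mol in eight cases of ten; a single barrier is another matter: its median move, 12.8 kcal/mol, is at least twice the gap's, 0.6 kcal/mol; these numbers are on the change of the kind of energy alone, not on how true the harmonic treatment is.

Here the gap moves by 0.4 kcal/mol and so lies within the 1.1 kcal/mol that eight of ten keep; the ethyl member has the lower barrier in electronic energy and in free energy alike: the order holds.

How often such an estimate holds was counted on some computed cases of the class; for further cases it may hold less often.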